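Let us look at what is drawn, in the dimethoxymethyl member `COC(OC)[C@H](C)c1nsc(=O)o1` and the 1,3-dioxolan-2-yl member `C[C@H](c1nsc(=O)o1)C1OCCO1`. Each is a five-membered ring with a carbonyl group in it and one side chain. We write the step of the dimethoxymethyl member as `COC(OC)[C@H](C)[c:6]1[n:8][s:3][c:7](=O)[o:5]1>>COC(OC)[C@H](C)[C:6]#[N+:8][S-:3].O=[C:7]=[O:5]`. On C6 sits a carbon with a hydrogen and a methyl group, and that same carbon carries the group we change. C7 carries the carbonyl oxygen and is bonded to S3 and O5. We see C6-O5 and S3-C7 break, carbon dioxide leave, and C6 stay bonded to N8 in the fragment with S3. The change sits off the reacting atoms: the open group and the ring are each joined to the carbon that is bonded to C6.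

The forecaster reasoned that any electronic influence would reach C6 only inductively through that saturated carbon. It thought the influence should be nearly identical in the two members. The forecaster pictured the two methoxy arms folding toward the ring in the reactant and forming weak contacts there. Losing those contacts on the way to the product would add a little to the barrier of the open group, and the rigid ring should offer less of this. The forecaster expected the two barriers to be about the same, with a slight edge to the cyclic group.

Unless something else is named, barriers are counted from the reactant at its lowest located minimum and given in electronic energy, in the gas phase, at ωB97M-V/def2-TZVP//B3LYP-D3(BJ)/def2-SVP. For this pair, the barrier in electronic energy above the reactant at its lowest located minimum at ωB97M-V/def2-TZVP//B3LYP-D3(BJ)/def2-SVP in the gas phase of the 1,3-dioxolan-2-yl member lies 1.5 kcal/mol above that of the dimethoxymethyl member. The blind forecast that the two barriers would come out about the same does not hold: the barrier in electronic energy above the reactant at its lowest located minimum at ωB97M-V/def2-TZVP//B3LYP-D3(BJ)/def2-SVP in the gas phase for the dimethoxymethyl member, 37.4 kcal/mol, is lower than that for the 1,3-dioxolan-2-yl member, 38.9 kcal/mol. On the width of the gap, the blind forecast of 0.5 kcal/mol for the gap between the two barriers in electronic energy above the reactant at its lowest located minimum at ωB97M-V/def2-TZVP//B3LYP-D3(BJ)/def2-SVP in the gas phase came out 1.0 kcal/mol too small.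

Now we go to the transition states. The bond orders are of Wiberg's kind, in the IAO basis and the charges are IAO charges, at B3LYP-D3(BJ)/def2-SVP. The group stands one carbon away from C6. The next bond to ask about is C6-O5, then S3-C7. At the transition state of the dimethoxymethyl member, S3-C7 is less advanced than C6-O5. And at the transition state of the 1,3-dioxolan-2-yl member, S3-C7 is less advanced than C6-O5. At the oxygen that parts from C6 we find O5 with a charge of -0.45 e at the transition state of the dimethoxymethyl member beside O5 with a charge of -0.43 e at the transition state of the 1,3-dioxolan-2-yl member. For the rest of the picture at the saddle point, the two members are about the same in the mean share of their change in bond order that the two breaking bonds have made, the charge on C6, the charge on S3, the charge on C7 and the synchronicity, all at the transition state. Along the path, the transition state is late in both members. Where the step ends, the reaction energy in electronic energy between the separate, relaxed molecules of the two sides at ωB97M-V/def2-TZVP//B3LYP-D3(BJ)/def2-SVP in the gas phase for the dimethoxymethyl member, 21.3 kcal/mol, is higher than that for the 1,3-dioxolan-2-yl member, 20.1 kcal/mol. Finally, the barrier in electronic energy above the reactant at its lowest located minimum at B3LYP-D3(BJ)/def2-SVP in the gas phase for the dimethoxymethyl member, 31.0 kcal/mol, and that for the 1,3-dioxolan-2-yl member, 32.0 kcal/mol, are about the same.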